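Notes to self, starting with the groups at the reacting atoms: in `[H]/N=[CH:6]/[C:8](C)(C)/[N:3]=[CH:7]/C>>[H]/N=[CH:6]/[N+:3](=[CH:7]\C)[C-:8](C)C` two methyl groups sit on C8, and right next to C8 stands C6, which bears one hydrogen and a double bond to a nitrogen carrying a hydrogen of its own. In this step, as in every member of its class, a carbon-nitrogen bond forms and a carbon-carbon bond breaks; the members are steps that start from one molecule, all from two public data sets and recomputed here. Of a structure only the changing bonds, and which of them have an atom in common, decide on membership; 10 non-hydrogen atoms is the largest member's size. The reactant is a single open chain with no charges drawn. C8 is the hub: its four neighbours are C6, N3 and the two methyl carbons. N3 has no hydrogen; it is bonded to C8 and carries a double bond to C7, and C7 bears one hydrogen and a methyl group. Now the changes, as drawn. C8-C6 breaks and C6-N3 forms, so the two changing bonds have C6 in common, and the imine unit built on C6 ends up on N3, the neighbour of its former partner C8. New in the product is that C6-N3 bond: N3 bears three carbons, C6, C7 and C8, with a formal positive charge, and C8, down to three bonds, bears a formal negative charge. The two barriers are taken from the minimum at the reactant end of the path; one level serves throughout, B3LYP-D3(BJ)/def2-SVP in the gas phase, for geometries and harmonic frequencies too; in this class one molecule passes through the saddle point. Vibrations keep half a quantum each even at absolute zero: the zero-point energy; its change on the way to the saddle point goes into the barrier. For this step the calculation gives 51.5 kcal/mol in electronic energy and 50.0 kcal/mol with zero-point energy: its correction is -1.5 kcal/mol. Four in five of 250 counted steps of the class show a correction from -3.1 kcal/mol to -1.7 kcal/mol, median -2.1 kcal/mol; this step's correction lies over that range. A margin of 1.0 kcal/mol around the electronic barrier less 2.1 kcal/mol took in at least four in five of these steps: keep it for a further step. 51.5 kcal/mol less 2.1 kcal/mol leaves 49.4 kcal/mol; computed: 50.0 kcal/mol; the gap, 0.6 kcal/mol, lies inside the margin; the margin is the longer of that range's two sides from the median, so a step beyond the end nearer the median can still lie inside it. B3LYP-D3(BJ)/def2-SVP puts this step's electronic barrier too low: on the same geometries ωB97M-V/def2-TZVP gives 59.2 kcal/mol.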